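Question: for the reaction `O=c1o[cH:6][cH:9][cH:3][cH:4]1.O=C(C(F)(F)F)[CH:7]=[CH2:1]>>O=C1O[C@@H:6]2[CH:9]=[CH:3][C@H:4]1[C@@H:7](C(=O)C(F)(F)F)[CH2:1]2`, what barrier and what reaction energy does each of five levels of theory give for the saddle point and the minima on both sides, with their structures held fixed?

Answer: C4-C7 and C6-C1 have to form, and no bond breaks as drawn. C4 is bonded to the ring carbonyl carbon and C6 to the ring oxygen, while C7 carries the trifluoromethyl ketone group and C1 is the methylene end. C7-C1 drops to a single bond, C4-C3 and C9-C6 each drop to a single bond, and C3-C9 rises to a double bond. As drawn, from left to right, this step is a Diels-Alder reaction of a 2-pyrone with an alkene.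

The saddle point and the minima on both sides were optimised at B3LYP-D3(BJ)/def2-SVP. The saddle point is s-cis: the non-reacting carbonyl group on C7 has its oxygen on the same side of its bond to C7 as the double bond C7-C1. Every other level is a single point on those structures. How high is the barrier at the geometry's own level? How far from that value, and in which direction, does each of the other levels lie? What reaction energy goes with each of them?

Unless something else is named, barriers are counted from the separated molecules and given in electronic energy, in the gas phase, at B3LYP-D3(BJ)/def2-SVP. On their optimised structures, the two molecules face a barrier that comes to 8.3 kcal/mol in electronic energy above the separated molecules at B3LYP-D3(BJ)/def2-SVP in the gas phase. For the step as a whole, the calculation has a reaction energy of -25.8 kcal/mol in electronic energy between the separate, relaxed molecules of the two sides at B3LYP-D3(BJ)/def2-SVP in the gas phase.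

The first of the other levels is B3LYP-D3(BJ)/6-31G(d), which differs from the geometry's own level in the basis set. Here the two molecules face a barrier that comes to 7.8 kcal/mol in electronic energy above the separated molecules at B3LYP-D3(BJ)/6-31G(d)//B3LYP-D3(BJ)/def2-SVP in the gas phase. The step as a whole comes out with a reaction energy of -25.6 kcal/mol in electronic energy between the separate, relaxed molecules of the two sides at B3LYP-D3(BJ)/6-31G(d)//B3LYP-D3(BJ)/def2-SVP in the gas phase. In electronic energy in the gas phase, the change from B3LYP-D3(BJ)/def2-SVP to B3LYP-D3(BJ)/6-31G(d)//B3LYP-D3(BJ)/def2-SVP moves the barrier, counted from the separated molecules, by 0.5 kcal/mol: the two values count as about the same.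

Staying with that basis set, the next level is B3LYP/6-31G(d). The single point on the saddle point yields a barrier that comes to 18.4 kcal/mol in electronic energy above the separated molecules at B3LYP/6-31G(d)//B3LYP-D3(BJ)/def2-SVP in the gas phase. The two sides are then set apart by a reaction energy of -16.3 kcal/mol in electronic energy between the separate, relaxed molecules of the two sides at B3LYP/6-31G(d)//B3LYP-D3(BJ)/def2-SVP in the gas phase. In electronic energy in the gas phase, the change from B3LYP-D3(BJ)/def2-SVP to B3LYP/6-31G(d)//B3LYP-D3(BJ)/def2-SVP raises the barrier, counted from the separated molecules, by 10.1 kcal/mol.

The remaining two levels differ from the geometry's own level in both functional and basis set. With M06-2X/def2-TZVP as the next one, the step carries a barrier that comes to 13.4 kcal/mol in electronic energy above the separated molecules at M06-2X/def2-TZVP//B3LYP-D3(BJ)/def2-SVP in the gas phase. Its two ends are set apart by a reaction energy of -26.4 kcal/mol in electronic energy between the separate, relaxed molecules of the two sides at M06-2X/def2-TZVP//B3LYP-D3(BJ)/def2-SVP in the gas phase. In electronic energy in the gas phase, the change from B3LYP-D3(BJ)/def2-SVP to M06-2X/def2-TZVP//B3LYP-D3(BJ)/def2-SVP raises the barrier, counted from the separated molecules, by 5.1 kcal/mol.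

The list closes with ωB97X-D/def2-TZVP. On the same structures, the step carries a barrier that comes to 16.0 kcal/mol in electronic energy above the separated molecules at ωB97X-D/def2-TZVP//B3LYP-D3(BJ)/def2-SVP in the gas phase. Its two ends are set apart by a reaction energy of -26.3 kcal/mol in electronic energy between the separate, relaxed molecules of the two sides at ωB97X-D/def2-TZVP//B3LYP-D3(BJ)/def2-SVP in the gas phase. In electronic energy in the gas phase, the change from B3LYP-D3(BJ)/def2-SVP to ωB97X-D/def2-TZVP//B3LYP-D3(BJ)/def2-SVP raises the barrier, counted from the separated molecules, by 7.7 kcal/mol.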